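`Br[c:4]1o[cH:2][cH:9][cH:5]1.C[N:8]=[O:1]`

Ring first: at the transition state the reacting atoms form a ring of six atoms, running C2, C9, C5, C4, O1, N8 and back to C2, and this path takes the endo approach. Four of those atoms come from the diene `Brc1ccco1` and two from the heterodienophile `CN=O`.

With labels, the diene is `Br[c:4]1o[cH:2][cH:9][cH:5]1`. It is a furan carrying one bromine. The chain of four ring carbons runs C4, C5, C9, C2, and the ring oxygen closes the ring by bonding to both ends of that chain. C4 carries the bromine. C2, at the other end, carries a hydrogen, and C5 and C9 carry one hydrogen each.

With labels, the partner is `C[N:8]=[O:1]`, nitrosomethane. N8 carries the methyl group and is double-bonded to O1, and O1 carries nothing else.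

Now the step itself. C2-N8 forms, and C4-O1 forms, so the two ends of the carbon chain are tied to the two ends of the nitroso group. Inside the old furan, C9-C5 rises to a double bond, while C2-C9 and C5-C4 each drop to a single bond. N8-O1 drops to a single bond as well.

The product is `C[N:8]1[O:1][C@:4]2(Br)[CH:5]=[CH:9][C@H:2]1O2`, a bicycle with C2 and C4 as bridgeheads. Three bridges join them: the ring oxygen alone, C5 and C9 with their double bond, and N8 with O1. The bromine stays on C4, which is now bonded to the ring oxygen, O1 and C5. The hydrogen stays on C2, now bonded to the ring oxygen, N8 and C9. The methyl group stays on N8, so the nitrogen in the product is bonded to C2, O1 and that methyl.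

This reaction's class has a card, which rests on 34 reactions of our own computing; each is, as drawn, a hetero-Diels-Alder reaction of a diene with a heterodienophile, and has a path that joins its two ends; all of them are computed here along the path that takes the endo approach, form pairings other than those of a cyclopentadiene, a furan, butadiene, a 1-substituted open-chain diene or a 2-substituted open-chain diene with an aliphatic aldehyde, and have 7 to 9 non-hydrogen atoms in all. Energies are electronic energies at ωB97M-V/def2-TZVP//B3LYP-D3(BJ)/def2-SVP in the gas phase; a barrier counts from the separated molecules. On the card the middle eight tenths of the barriers run from 11.8 kcal/mol to 19.4 kcal/mol, around a median of 13.6 kcal/mol. With each member left out in turn, the median of the others misses its barrier by 2.8 kcal/mol on the mean and comes within two kcal/mol for 59% of them. This reaction's own estimate, made without it, is 13.5 kcal/mol. Computed for this reaction itself, the barrier is 18.7 kcal/mol. This barrier lies inside the span in which eight of ten of the card's barriers lie. The estimate is 5.2 kcal/mol too low; this miss is larger than the card's mean error, 2.8 kcal/mol. At the saddle point, C2-N8: between 1.66 Å and 1.97 Å in eight of ten of the card's reactions, 1.93 Å by the card's estimate, 1.65 Å in the calculation; C4-O1: between 2.06 Å and 2.64 Å in eight of ten of the card's reactions, 2.57 Å by the card's estimate, 2.06 Å in the calculation. By how far its bonds have changed, this is a central transition state.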